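`[CH2:7]=[N+:2]=[N-:3].C[C:1](C)=[CH:4]Oc1ccccc1`

Two bonds have to be made, C7-C1 and N3-C4, and I read them off the drawing: `[CH2:7]=[N+:2]=[N-:3].C[C:1](C)=[CH:4]Oc1ccccc1>>C[C:1]1(C)[CH2:7][N:2]=[N:3][C@H:4]1Oc1ccccc1`. As drawn, nothing breaks outright. C7-N2 drops to a single bond. C1-C4 drops to a single bond. On both sides N2 and N3 are drawn with a double line between them. That is my list, and I commit to it.

Now the atoms. C7 is a methylene end, bonded to N2 and two hydrogens. N2 carries the formal plus charge and N3 the formal minus charge, and N3 is the terminal atom of that chain. In the other partner, C1 bears two methyl groups and C4 bears one hydrogen and the phenoxy oxygen. So C7 goes to the carbon with the two methyl groups, and N3 goes to the carbon with the oxygen. C7 ends up bonded to N2 and C1, and N3 ends up bonded to N2 and C4. That settles the connectivity. The drawn product holds a ring of five atoms, three from one partner and two from the other. The phenoxy group stays on C4, outside that ring. Its phenyl ring appears in no bond on my list.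

As drawn, from left to right, this step is a 1,3-dipolar cycloaddition of a diazo compound to an alkene.

I want numbers next, and I fix their terms. The level is B3LYP-D3(BJ)/def2-SVP in the gas phase, the energies are given in electronic energy and a barrier is counted from the complex of the two partners, unless something else is named. Also, by bond order is meant the Wiberg bond order in the IAO basis.

I now follow the reaction from the reactant end toward the product end. The atoms to watch are C7 and C1 on one side and N3 and C4 on the other. Once 2% of the stretch of the path in which the bonds change lies behind, the electronic energy at B3LYP-D3(BJ)/def2-SVP in the gas phase has come to 13.2 kcal/mol above the complex of the two partners; C7-C1 measures 2.61 Å (bond order 0.06), N3-C4 measures 2.65 Å (0.05).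

The path has a single stage.

How high is the barrier? The calculation finds a 23.3 kcal/mol barrier in electronic energy above the complex of the two partners at B3LYP-D3(BJ)/def2-SVP in the gas phase. Beside it I set a 26.0 kcal/mol barrier in electronic energy above the complex of the two partners at ωB97M-V/def2-TZVP//B3LYP-D3(BJ)/def2-SVP in the gas phase.

How far have the two forming bonds come at the transition state? The two forming bonds have made 33% of their change in bond order at the transition state, on average: by that measure (under 40% early, over 60% late) it is early; where it lies on the way, in per cent of the stretch, is another measure. And where does the transition state lie on the way? The transition state is reached at 34% of the stretch of the path in which the bonds change. At that spot I read C7-C1 and N3-C4 again. Once 34% of the stretch of the path in which the bonds change lies behind, the electronic energy at B3LYP-D3(BJ)/def2-SVP in the gas phase has come to 23.3 kcal/mol above the complex of the two partners; C7-C1 measures 2.20 Å (bond order 0.36), N3-C4 measures 2.38 Å (0.27).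

The point at 34% of that stretch is not the path's end: its energy stands 47.6 kcal/mol above the minimum at the product end of the path. The step has a reaction energy of -24.3 kcal/mol in electronic energy between the minima at the two ends of the path at B3LYP-D3(BJ)/def2-SVP in the gas phase. This step's reaction energy is better taken from ωB97M-V/def2-TZVP, which on the same geometries gives -32.5 kcal/mol.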